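`CC[C:8]1=[CH:3][S:9][C:1](C)(C)[CH:5]=[CH:7]1>>CC/[C:8]([CH:3]=[S:9])=[CH:7]/[CH:5]=[C:1](C)C`

`CCOC(=O)[C:8]1=[CH:3][S:9][C:1](C)(C)[CH:5]=[CH:7]1>>CCOC(=O)/[C:8]([CH:3]=[S:9])=[CH:7]/[CH:5]=[C:1](C)C`

The two reactions shown share their class: either one, taken from left to right as drawn, is a six-electron ring opening of a 2H-thiopyran, in which the bond from sulfur to the saturated ring carbon breaks, to an open-chain thiocarbonyl compound with a cis middle double bond.

The ethyl member and the ethoxycarbonyl member differ in a single group, the one on C8: an ethyl group in the first, an ethoxycarbonyl group in the second. On the left-hand side of each reaction stands a six-membered ring of five carbons and one sulfur, with two methyl groups on its saturated carbon. On the right-hand side stands an open chain, with the thiocarbonyl group at one end and the carbon bearing the two methyl groups at the other. The two members are alike in their bond changes. S9-C1 breaks and is gone from the right-hand side. S9-C3, C1-C5 and C7-C8 each rise to a double bond. C5-C7 and C8-C3 each drop to a single bond. The changed group sits directly on an atom whose bonds change. That atom is C8, shared by C7-C8 and C8-C3. On the left-hand side C8 is a ring atom; on the right-hand side it is the branch point of the chain, carrying the changed group and C3. C3 stands between C8 and S9.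

The four numbers rest on the structures optimised at B3LYP-D3(BJ)/def2-SVP; neither the kind of energy nor the medium changes: each number is an electronic reaction energy in the gas phase; lower means more negative or less positive, and a lower member is named only where the two differ by more than 1.0 kcal/mol; a reaction energy is, for both members, the difference between the reactant and the product, each at its lowest located minimum, left-hand side subtracted from right-hand side.

The reaction energies at B3LYP-D3(BJ)/def2-SVP are 10.5 kcal/mol (the ethyl member) and 14.3 kcal/mol (the ethoxycarbonyl member): the ethyl member is lower in reaction energy by 3.8 kcal/mol.

The ethyl member has a reaction energy of 10.3 kcal/mol at B3LYP-D3(BJ)/def2-TZVP, the ethoxycarbonyl member one of 14.6 kcal/mol; the difference comes to 4.3 kcal/mol, and the lower value belongs to the ethyl member.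

The difference, the ethoxycarbonyl member's reaction energy less the ethyl member's, is itself a reaction energy: that of a formal exchange, the ethoxycarbonyl member's reaction run forwards and the ethyl member's run backwards.

On going from B3LYP-D3(BJ)/def2-SVP to B3LYP-D3(BJ)/def2-TZVP the reaction energy of the ethyl member shifts by -0.2 kcal/mol, the one of the ethoxycarbonyl member by +0.3 kcal/mol; the difference was +3.8 kcal/mol and becomes +4.3 kcal/mol: a change of 0.5 kcal/mol.

The count for this class covers 263 pairs built from 242 reactions: by size, reaction energies shift by 0.6 kcal/mol in the median and differences change by 0.4 kcal/mol; eight in ten differences change by no more than 0.7 kcal/mol; for the 222 pairs that can be ranked at B3LYP-D3(BJ)/def2-SVP, the ranking at B3LYP-D3(BJ)/def2-TZVP is the same in 216, reversed in none and too close to call in 6; this pair was itself counted.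

For one more pair from the class, estimate the difference at B3LYP-D3(BJ)/def2-TZVP by the one at B3LYP-D3(BJ)/def2-SVP; eight times out of ten the two lie within 0.7 kcal/mol; of the 222 ranked pairs the ranking survives in 216; one reaction energy alone shifts by 0.6 kcal/mol in the median, more than the 0.4 kcal/mol of a difference but short of double; what is measured is the change of level, not the error of either level.

In this pair the difference changes by 0.5 kcal/mol, within the rule's 0.7 kcal/mol; and the ethyl member keeps the lower reaction energy from B3LYP-D3(BJ)/def2-SVP to B3LYP-D3(BJ)/def2-TZVP.

How often such an estimate holds was counted on some computed cases of the class; for further cases it may hold less often.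

With the geometries unchanged, a better level, ωB97M-V/def2-TZVP, gives reaction energies of +17.5 kcal/mol for the ethyl member and +21.1 kcal/mol for the ethoxycarbonyl member.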